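The bonds to account for in `C[C:7]1=[CH:11][CH2:10][C:6](c2ccc(Br)cc2)=[CH:4][CH2:8]1>>C[c:7]1[cH:11][cH:10][c:6](-c2ccc(Br)cc2)[cH:4][cH:8]1.[H][H]` are three: H10-C10 and C8-H8 break, and H10-H8 forms. The step drawn here, read from left to right, is a loss of dihydrogen from a cyclohexa-1,4-diene to an arene. The two hydrogens are bonded to different carbons of the six-membered ring. Walking round the ring from C10 to C8 takes you past C11 and C7 on one side and past C6 and C4 on the other, so the two carbons giving up hydrogen are the two ring methylene groups. The methyl group is on C7 and the bromophenyl group is on C6, and both stay on those carbons in the product. That product ring is drawn as a benzene ring, and the two hydrogens leave as one molecule.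

As someone who makes molecules, I want two figures from this. What does it cost to reach the saddle point from the diene? What separates the two ends of the path? A third question comes with them: how far do those figures differ from one level to another?

The saddle point and the minima on both sides were optimised at B3LYP-D3(BJ)/def2-SVP, and every other level here is a single point on those geometries. Unless something else is named, an energy here is an electronic energy at B3LYP-D3(BJ)/def2-SVP in the gas phase, and a barrier is counted from the minimum at the reactant end of the path. For the climb from the diene, the calculation finds a barrier in electronic energy above the minimum at the reactant end of the path at B3LYP-D3(BJ)/def2-SVP in the gas phase that comes to 46.4 kcal/mol. The step as a whole comes out with a reaction energy in electronic energy between the minima at the two ends of the path at B3LYP-D3(BJ)/def2-SVP in the gas phase that comes to -1.7 kcal/mol.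

Next comes a single point that keeps the functional and swaps the basis set. For the climb, this single point delivers a barrier in electronic energy above the minimum at the reactant end of the path at B3LYP-D3(BJ)/6-31G(d)//B3LYP-D3(BJ)/def2-SVP in the gas phase that comes to 49.0 kcal/mol. Its figure for the whole step is a reaction energy in electronic energy between the minima at the two ends of the path at B3LYP-D3(BJ)/6-31G(d)//B3LYP-D3(BJ)/def2-SVP in the gas phase that comes to -2.2 kcal/mol. In electronic energy in the gas phase, the change from B3LYP-D3(BJ)/def2-SVP to B3LYP-D3(BJ)/6-31G(d)//B3LYP-D3(BJ)/def2-SVP raises the barrier, counted from the minimum at the reactant end of the path, by 2.6 kcal/mol.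

The last single point changes functional and basis set at once. The climb now stands as a barrier in electronic energy above the minimum at the reactant end of the path at ωB97M-V/def2-TZVP//B3LYP-D3(BJ)/def2-SVP in the gas phase that comes to 50.0 kcal/mol. For the whole step there is a reaction energy in electronic energy between the minima at the two ends of the path at ωB97M-V/def2-TZVP//B3LYP-D3(BJ)/def2-SVP in the gas phase that comes to 0.7 kcal/mol. In electronic energy in the gas phase, the change from B3LYP-D3(BJ)/def2-SVP to ωB97M-V/def2-TZVP//B3LYP-D3(BJ)/def2-SVP raises the barrier, counted from the minimum at the reactant end of the path, by 3.6 kcal/mol.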